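Which groups sit on the reacting atoms, and what must change? The drawing settles that much: `CC(C)C/[N:2]=[CH:5]/[CH:1]=[C:3](/C)[CH3:7]>>CC(C)C[NH:2]/[CH:5]=[CH:1]\[C:3](C)=[CH2:7]`. N2 carries an isobutyl group and is double-bonded to C5. C5 is joined to C1, and C1 is double-bonded to C3. C3 bears two methyl groups, and the one ending in C7 holds H7. H7-N2 forms and H7-C7 breaks in the same step. C7-C3 rises to a double bond and C1-C5 rises to a double bond, while C3-C1 drops to a single bond and C5-N2 drops to a single bond.

The step drawn here, read from left to right, is a [1,5] sigmatropic shift of hydrogen from a methyl group, cis to the imine carbon and facing the lone pair of nitrogen, to the nitrogen of a 1-azadiene, giving a dienamine.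

What might this cost, judged from the structures alone? The forecaster reasoned that the chain would have to bring C7 and N2 close together. It thought that carrying H7 across with partial bonds to both ends would be demanding. The forecaster argued that the basic nitrogen would accept hydrogen better than a carbon end, and that this would lower the cost. And which way would the energy go? The forecaster reasoned that the product would trade the carbon-nitrogen double bond for a weaker carbon-carbon double bond. It expected the loss of alkene substitution to add to the penalty, and it expected conjugation of the diene with the nitrogen lone pair to offset part of it. The forecaster concluded that the product would lie uphill of the reactant.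

A sceptic asks what any number is measured against. Energies are given in electronic energy at ωB97M-V/def2-TZVP//B3LYP-D3(BJ)/def2-SVP in the gas phase and a barrier is counted from the reactant at its lowest located minimum, unless something else is named.

Bare electronic energy is the place to begin, and there the step has a barrier of 28.8 kcal/mol at ωB97M-V/def2-TZVP//B3LYP-D3(BJ)/def2-SVP in the gas phase, in electronic energy, above the reactant at its lowest located minimum. Concerning that climb, the blind forecast of 33.0 kcal/mol for the barrier in electronic energy above the reactant at its lowest located minimum at ωB97M-V/def2-TZVP//B3LYP-D3(BJ)/def2-SVP in the gas phase came out 4.2 kcal/mol too high.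

Is that the whole of the climb? Zero-point energy enters next, and with it the step has a barrier of 26.1 kcal/mol at ωB97M-V/def2-TZVP//B3LYP-D3(BJ)/def2-SVP in the gas phase, in electronic energy with zero-point energy, above the reactant at its lowest located minimum.

The enthalpy of activation is the enthalpy of the saddle point minus that of the reactant, each with its zero-point and thermal terms. Put that way, the calculation has a barrier of 25.5 kcal/mol at ωB97M-V/def2-TZVP//B3LYP-D3(BJ)/def2-SVP in the gas phase, in enthalpy, above the reactant at its lowest located minimum.

What of free energy? With every mode harmonic, the step shows a barrier of 26.9 kcal/mol at ωB97M-V/def2-TZVP//B3LYP-D3(BJ)/def2-SVP in the gas phase, in free energy (harmonic, 1 atm), above the reactant at its lowest located minimum. A separate treatment of the low modes brings a barrier of 26.8 kcal/mol at ωB97M-V/def2-TZVP//B3LYP-D3(BJ)/def2-SVP in the gas phase, in free energy (low modes after Grimme, 1 atm), above the reactant at its lowest located minimum.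

The standard state is still open. For the harmonic treatment, the step then has a barrier of 26.9 kcal/mol at ωB97M-V/def2-TZVP//B3LYP-D3(BJ)/def2-SVP in the gas phase, in free energy (harmonic, 1 M), above the reactant at its lowest located minimum. For the low-mode treatment, it has a barrier of 26.8 kcal/mol at ωB97M-V/def2-TZVP//B3LYP-D3(BJ)/def2-SVP in the gas phase, in free energy (low modes after Grimme, 1 M), above the reactant at its lowest located minimum.

From where is all this counted? Every number so far starts from the same zero. The end of the path itself offers a second zero, and from it comes a barrier of 28.7 kcal/mol at ωB97M-V/def2-TZVP//B3LYP-D3(BJ)/def2-SVP in the gas phase, in electronic energy, above the minimum at the reactant end of the path.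

Where does the step lead? The path ends with a 4.1 kcal/mol reaction energy at ωB97M-V/def2-TZVP//B3LYP-D3(BJ)/def2-SVP in the gas phase, in electronic energy, between the minima at the two ends of the path. The same two minima show a 3.6 kcal/mol reaction energy at B3LYP-D3(BJ)/def2-SVP in the gas phase, in electronic energy, between the minima at the two ends of the path. The calculation also has a 4.5 kcal/mol reaction energy at ωB97M-V/def2-TZVP//B3LYP-D3(BJ)/def2-SVP in the gas phase, in electronic energy, between the reactant and the product, each at its lowest located minimum. The blind forecast of 6.0 kcal/mol for the reaction energy in electronic energy between the reactant and the product, each at its lowest located minimum at ωB97M-V/def2-TZVP//B3LYP-D3(BJ)/def2-SVP in the gas phase came out 1.5 kcal/mol too high, which counts as a hit.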